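`C1COC([C:1](COC/[CH:5]=[CH:4]/[CH:2]=[CH2:8])=[CH2:3])O1`

Bonds first. C8-C3 forms. C5-C1 forms. C3-C1 drops to a single bond. C8-C2 drops to a single bond, and C4-C5 drops to a single bond. C2-C4 rises to a double bond.

I check the atoms in `[CH2:8]=[CH:2]/[CH:4]=[CH:5]/COC[C:1](=[CH2:3])C1OCCO1`. The diene runs through C5, C4, C2 and C8, with C8 as its methylene end. The alkene is C1 and C3, with C3 as its methylene end. The tether from C1 to C5 holds a methylene, an oxygen and another methylene. The ring with two oxygens on C1 is carried along. I end at `C1=C[C@H]2COC[C@]2(C2OCCO2)CC1`. That product has a six-membered carbon ring fused to a five-membered ring with one oxygen.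

The step drawn here, read from left to right, is an intramolecular Diels-Alder reaction.

The transition state has the trans shape. How high does it stand? Which number do I call the barrier? How far does that number move with the kind of energy, with the level, with the medium? I take these in turn.

Barriers are counted from the reactant at its lowest located minimum; unless something else is named they are given in electronic energy, in the gas phase, at ωB97M-V/def2-TZVP//B3LYP-D3(BJ)/def2-SVP. I start with the bare electronic energy, and the calculation finds a 26.8 kcal/mol barrier in electronic energy above the reactant at its lowest located minimum at ωB97M-V/def2-TZVP//B3LYP-D3(BJ)/def2-SVP in the gas phase.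

Zero-point energy comes in next. That gives a 27.4 kcal/mol barrier in electronic energy with zero-point energy above the reactant at its lowest located minimum at ωB97M-V/def2-TZVP//B3LYP-D3(BJ)/def2-SVP in the gas phase. Now enthalpy. I write down a 26.1 kcal/mol barrier in enthalpy above the reactant at its lowest located minimum at ωB97M-V/def2-TZVP//B3LYP-D3(BJ)/def2-SVP in the gas phase. Then free energy, which I take in its plain harmonic form. I get a 30.5 kcal/mol barrier in free energy (harmonic, 1 atm) above the reactant at its lowest located minimum at ωB97M-V/def2-TZVP//B3LYP-D3(BJ)/def2-SVP in the gas phase. I change the treatment of the low modes. Now I have a 29.4 kcal/mol barrier in free energy (low modes after Grimme, 1 atm) above the reactant at its lowest located minimum at ωB97M-V/def2-TZVP//B3LYP-D3(BJ)/def2-SVP in the gas phase.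

One choice remains. The standard state of a free energy for a dissolved species is the fixed reference concentration at which that species is counted. I switch to it for the harmonic form and note a 30.5 kcal/mol barrier in free energy (harmonic, 1 M) above the reactant at its lowest located minimum at ωB97M-V/def2-TZVP//B3LYP-D3(BJ)/def2-SVP in the gas phase. I switch the other treatment of the low modes too, and I arrive at a 29.4 kcal/mol barrier in free energy (low modes after Grimme, 1 M) above the reactant at its lowest located minimum at ωB97M-V/def2-TZVP//B3LYP-D3(BJ)/def2-SVP in the gas phase.

Now I keep the geometries and swap the level. Side by side, the barrier in electronic energy above the reactant at its lowest located minimum in the gas phase, always with the saddle point and the minima on both sides as optimised at B3LYP-D3(BJ)/def2-SVP, comes to 22.7 kcal/mol at B3LYP-D3(BJ)/def2-SVP, 22.8 kcal/mol at B3LYP-D3(BJ)/6-31G(d), 25.2 kcal/mol at B3LYP-D3(BJ)/def2-TZVP, 22.0 kcal/mol at PBE0-D3(BJ)/def2-TZVP and 26.8 kcal/mol at ωB97M-V/def2-TZVP. I hold each one against the geometry's own level. To begin, in electronic energy in the gas phase, the change from B3LYP-D3(BJ)/def2-SVP to B3LYP-D3(BJ)/6-31G(d)//B3LYP-D3(BJ)/def2-SVP moves the barrier, counted from the reactant at its lowest located minimum, by 0.1 kcal/mol, which counts as about the same. Next, in electronic energy in the gas phase, the change from B3LYP-D3(BJ)/def2-SVP to B3LYP-D3(BJ)/def2-TZVP//B3LYP-D3(BJ)/def2-SVP raises the barrier, counted from the reactant at its lowest located minimum, by 2.5 kcal/mol. Then, in electronic energy in the gas phase, the change from B3LYP-D3(BJ)/def2-SVP to PBE0-D3(BJ)/def2-TZVP//B3LYP-D3(BJ)/def2-SVP moves the barrier, counted from the reactant at its lowest located minimum, by 0.7 kcal/mol, which counts as about the same.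

The medium remains, and I try it four ways. To begin, going from the gas phase to a conductor-like polarizable continuum model of toluene at B3LYP-D3(BJ)/def2-SVP, in electronic energy, moves the barrier, counted from the reactant at its lowest located minimum, by 0.1 kcal/mol, which counts as about the same. Next, going from the gas phase to the SMD (solvation model based on density) continuum model of toluene at B3LYP-D3(BJ)/def2-SVP, in electronic energy, moves the barrier, counted from the reactant at its lowest located minimum, by 0.0 kcal/mol, which counts as about the same. Then, going from the gas phase to a conductor-like polarizable continuum model of acetonitrile at B3LYP-D3(BJ)/def2-SVP, in electronic energy, moves the barrier, counted from the reactant at its lowest located minimum, by 0.2 kcal/mol, which counts as about the same. Finally, going from the gas phase to the SMD (solvation model based on density) continuum model of acetonitrile at B3LYP-D3(BJ)/def2-SVP, in electronic energy, moves the barrier, counted from the reactant at its lowest located minimum, by 0.3 kcal/mol, which counts as about the same.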